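The forecaster saw the structures, the bonds that change, the level and the medium. It saw no number of the calculation. I start where it started, from the drawing alone: `CC[N-:3]/[N+:8](C)=[N:4]/C.COC(=O)[CH:5]=[CH2:2]>>CC[N:3]1[N:8](C)[N:4](C)[CH2:2][C@@H:5]1C(=O)OC`.

As drawn, from left to right, this step is a 1,3-dipolar cycloaddition of an azimine to an alkene.

Partner A is `CC[N-:3]/[N+:8](C)=[N:4]/C`, which bears N3, N4 and N8, and partner B is `[CH2:2]=[CH:5]C(=O)OC`, which bears C2 and C5.

I read the left side first. N3 carries the ethyl group and the formal negative charge. N8 stands in the middle of the chain, with a methyl group and the formal positive charge. N4 carries a methyl group and is double-bonded to N8. In partner B, C2 is the methylene end of the double bond. C5 bears the ester group.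

Now the right side. N3, N8, N4, C2 and C5 make a ring of five atoms. Two bonds form: N4-C2 and N3-C5. N4-N8 drops to a single bond. C2-C5 drops to a single bond. That much I can read off. The rest needs judgement, and here I follow the forecaster.

The forecaster expected a reactive dipole and an activated alkene to make the climb easy. It also expected the loss of delocalization in the dipole to raise the barrier somewhat. The forecaster expected repulsion between the nitrogen lone pairs in the ring to add to that.

Then the forming bonds. The forecaster reasoned that the anionic N3 was the nucleophilic end of the dipole. It reasoned that negative charge would be stabilized at C5. The forecaster concluded that N3-C5 should be the shorter forming bond at the transition state and that N4-C2 should be the longer.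

Then the position on the path. The forecaster expected two sigma bonds made from a pi bond and a dipole to make the step strongly exothermic. It concluded that the transition state should be early.

I leave the drawing now and go to the calculation. Unless something else is named, an energy here is an electronic energy at ωB97M-V/def2-TZVP on geometries from B3LYP-D3(BJ)/def2-SVP in the gas phase, and a barrier is counted from the separated molecules.

How high is the climb? The calculation gives a 10.4 kcal/mol barrier in electronic energy above the separated molecules at ωB97M-V/def2-TZVP//B3LYP-D3(BJ)/def2-SVP in the gas phase. The blind forecast of 9.0 kcal/mol for the barrier in electronic energy above the separated molecules at ωB97M-V/def2-TZVP//B3LYP-D3(BJ)/def2-SVP in the gas phase came out 1.4 kcal/mol too low, which counts as a hit.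

Then the two ends of the step. Between them stands a -32.1 kcal/mol reaction energy in electronic energy between the separate, relaxed molecules of the two sides at ωB97M-V/def2-TZVP//B3LYP-D3(BJ)/def2-SVP in the gas phase.

Next I look at the saddle point itself. I take the forming bonds one at a time. The optimised structure has N4-C2 measuring 1.88 Å at the transition state. The forecast of 2.40 Å for N4-C2 came out 0.52 Å too long.

I move to the second forming bond. The same structure has N3-C5 measuring 2.37 Å. The forecast of 2.10 Å for N3-C5 came out 0.27 Å too short.

To gauge those distances I need the finished ring, and there the calculation has N4-C2 measuring 1.46 Å at the product end of the path and N3-C5 measuring 1.49 Å.

How many stages does the path have? Along the path the bonds change in one stage.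

Now I turn from distances to the electrons. Bond orders are Wiberg bond orders in the IAO basis and charges are IAO charges, at B3LYP-D3(BJ)/def2-SVP.

I take the two alkene carbons first. The calculation sets C5 with a charge of -0.18 e at the reactant end of the path beside C5 with a charge of -0.26 e at the transition state. The second carbon shows C2 with a charge of -0.23 e at the reactant end of the path and C2 with a charge of -0.20 e at the transition state.

What passes between the two molecules? Partner A has given up 0.17 e of charge at the transition state, and partner B has taken up 0.17 e of charge at the transition state.

I check the bonds already present in the partners. The saddle point has N4-N8 with a bond order of 1.21 at the transition state, C2-C5 with a bond order of 1.39 and N3-N8 with a bond order of 1.38.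

The final question is how far the new bonds have come. The saddle point carries N4-C2 with a bond order of 0.54 and N3-C5 with a bond order of 0.27. N4-C2 has made 54% of its change in bond order, and N3-C5 has made 28% of its change in bond order. At the transition state, N4-C2 is further along than N3-C5. For the pair, the calculation has a synchronicity of 0.69 at the transition state. On average the two forming bonds stand at 41% of their change in bond order at the transition state. The blind forecast that the transition state would be early does not hold: the saddle point is central.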